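`[CH2:3]=[CH:4]CN(c1[c:9]c(c(OC[C@H](O)CNC(C)(C)C)cc1)C(=O)C)C(c1cccs1)=O`

What does it cost the radical carbon C9 to bond to the allyl group on the neighbouring nitrogen? The drawn structures have to be read for that: `[CH2:3]=[CH:4]CN(c1[c:9]c(c(OC[C@H](O)CNC(C)(C)C)cc1)C(=O)C)C(c1cccs1)=O>>[C@@H:4]1([c:9]2c(ccc(c2C(C)=O)OC[C@H](O)CNC(C)(C)C)N(C1)C(c1sccc1)=O)[CH2:3]`.

What happens here is a closure of a five-membered ring by an aryl radical at an allyl group.

What must change? One bond forms, C4-C9, and none breaks. C3-C4 is a double bond in the reactant and falls to a single bond in the product. The unpaired electron is on C9 in the reactant and on C3, a methylene carbon, in the product.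

What stands around the reacting atoms? C9 belongs to a benzene ring, between the carbon that bears the nitrogen and the carbon that bears the acetyl group. The nitrogen also carries a thiophene carbonyl group. C4 is the inner alkene carbon, joined to the methylene group on nitrogen, and C3 is the outer one. Does the acetyl group next to C9 matter? These structures leave that open, and nothing computed here can settle it.

Two things have to be known next. How far apart are C4 and C9 in the transition state? The computed structure shows C4-C9 measuring 2.23 Å at the transition state, and the product has a C4-C9 distance of 1.52 Å at the product end of the path.

And what of the alkene bond? For C3-C4 the computation yields C3-C4 at 1.33 Å at the start of the path, a C3-C4 distance of 1.35 Å at the saddle and a C3-C4 distance of 1.48 Å at the product end of the path.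

Only now does the energy come in. Here barriers start from the reactant-side minimum, as gas-phase electronic energy. Both geometries and energies were computed with OrbMol v2, a neural network potential.

How high is the climb? The step has a barrier of 4.9 kcal/mol. The path was followed from a single starting conformer.

Where does the product lie? The computation finds a reaction energy of -27.9 kcal/mol from the first minimum to the last. The potential was built to copy ωB97M-V/def2-TZVPD.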